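`CC(N)(O[CH2:5]C)[C:3](O)=[O:6]`

Which bonds have to be made and broken at C5, C3, O6 and H5 to get from one side to the other of `CC(N)(O[CH2:5]C)[C:3](O)=[O:6]>>CC1(N)O[CH:5](C)[C:3]1(O)[OH:6]`?

A class here gathers steps in which the same bonds change; in this step a carbon-carbon bond forms, a hydrogen-oxygen bond forms, a carbon-hydrogen bond breaks and a carbon-oxygen double bond becomes a single bond; its fellow members are steps that start from one molecule, from two public data sets, recomputed here. The sorting looks at the changing bonds and at which of them share an atom, at nothing beyond in the molecule; the members hold up to 10 non-hydrogen atoms.

Take the reactant as drawn. It is a carboxylic acid, and the carbon next to the acid carbon C3 carries a methyl group, an amino group and an ethoxy group. C5 is the methylene carbon of that ethoxy group, bonded to the ether oxygen, to a methyl group and to two hydrogens, one of which is H5. C3 bears a hydroxyl group and the double bond to O6. In the step, C5-C3 forms between two carbons that the drawing links through the ether oxygen and the substituted carbon. C5-H5 breaks, O6-H5 forms, and C3-O6 drops to a single bond. At the saddle point the reacting atoms C5, C3, O6 and H5 form a ring of four atoms. The product is an oxetane: its four-membered ring closes through the new bond between C5 and C3 and holds the ether oxygen and the substituted carbon. C3 in that ring bears two hydroxyl groups, and C5 bears its methyl group and one hydrogen.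

Both barriers count from the minimum at the reactant end of the path, at B3LYP-D3(BJ)/def2-SVP in the gas phase, with geometries and harmonic frequencies of that level; in this class one molecule passes through the saddle point. A barrier with zero-point energy is the electronic barrier plus the change in the energy that vibrations retain at absolute zero. The electronic barrier of this step, 88.1 kcal/mol, becomes 83.6 kcal/mol with zero-point energy: the correction amounts to -4.5 kcal/mol. Counted over 96 of the class's steps, the correction has a median of -3.5 kcal/mol; the middle four fifths reach from -4.5 kcal/mol to -2.6 kcal/mol; the step told here lies at the lower end of that range. To estimate a further step of this class, take 3.5 kcal/mol off its electronic barrier and expect to be within 1.0 kcal/mol, as for at least four in five counted steps. The rule's answer for this step is 84.6 kcal/mol, the calculated barrier 83.6 kcal/mol; they part by 1.0 kcal/mol: inside the margin.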